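`[H]/N=[CH:1]\C.[H]/N=[C:3](/C)[N:8](C)C`

A ring of four reacting atoms, C1, C3, N8 and H1, stands at the saddle point of this step, and all the bonds that change lie on its edges: `[H]/N=[CH:1]\C.[H]/N=[C:3](/C)[N:8](C)C>>C[NH:8]C.[H]/N=[C:3](C)\[C:1](C)=N\[H]`. What changes in this step is this: a carbon-carbon bond forms, a hydrogen-nitrogen bond forms, a carbon-hydrogen bond breaks and a carbon-nitrogen bond breaks; the class of this step holds steps that start from two molecules, taken from a public data set and computed anew, that share one pattern of such changes with it. The class takes in which changing bonds share an atom and leaves out all else in a structure; in size the members go up to 10 non-hydrogen atoms. One reactant is an imine, and every species in the step is drawn without formal charge. Its carbon C1 bears a methyl group, the hydrogen H1 and a double bond to a nitrogen that carries one hydrogen of its own. The other reactant is an amidine. Its carbon C3 bears a methyl group, the amino nitrogen N8 and a double bond to a nitrogen of the same kind, while N8 carries two methyl groups and no hydrogen. On one side of the ring, C1-H1 breaks and N8-H1 forms. On C3 the amino nitrogen gives way to C1: N8-C3 breaks and C3-C1 forms. The products are dimethylamine, in which N8 now bears the former H1 beside its two methyl groups, and a diimine, whose new bond joins C1 to C3, each of these carbons now bearing a methyl group and a double bond to nitrogen. The two barriers told here count from the separated molecules; in this class two molecules meet at the saddle point; all at B3LYP-D3(BJ)/def2-SVP in the gas phase, the geometries and harmonic frequencies too. No vibration is ever at rest; what all of them keep at absolute zero is the zero-point energy, and its change enters the barrier. A correction of -0.5 kcal/mol leads from this step's barrier of 66.5 kcal/mol in electronic energy to 66.0 kcal/mol with zero-point energy. Among 130 steps of this class the correction runs from -2.6 kcal/mol to -0.4 kcal/mol in four cases of five, with -1.6 kcal/mol as its median; the step told here lies inside that range. The rule to carry over: electronic barrier less 1.6 kcal/mol gives the barrier with zero-point energy, within 1.2 kcal/mol for at least four in five counted steps. What the median correction gives here, 64.9 kcal/mol, misses the computed 66.0 kcal/mol by 1.1 kcal/mol: inside the margin.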